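Start with the groups on the reacting atoms in `COC(=O)[C:5]#[N+:8][N-:4]C.Fc1cccc([CH:6]=[O:1])c1>>COC(=O)[C:5]1=[N:8][N:4](C)[C@@H:6](c2cccc(F)c2)[O:1]1`. On the left, you see a methyl ester group on C5 and a methyl group on N4, with N8 standing between those two atoms. In the other molecule, C6 carries a hydrogen and a benzene ring with a fluorine on it, and C6 is double-bonded to O1.

As drawn, from left to right, this step is a 1,3-dipolar cycloaddition of a nitrile imine to a carbonyl group. Partner A is `C[N-:4][N+:8]#[C:5]C(=O)OC`, which bears N4, C5 and N8, and partner B is `[O:1]=[CH:6]c1cccc(F)c1`, which bears O1 and C6.

What has to change? Two bonds form, C5-O1 and N4-C6. Count the ring in the product: C5, N8, N4, C6 and O1, five atoms. O1-C6 drops to a single bond, and C5-N8 is drawn triple on the left and double on the right. The bond orders are of Wiberg's kind, in the IAO basis and the charges are IAO charges, at B3LYP-D3(BJ)/def2-SVP.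

Now ask yourself three things: how long are the new bonds at the saddle point, how far has each come, and how high is the barrier?

Take the lengths. The optimised structure has lengths of 2.01 Å for C5-O1 and 2.25 Å for N4-C6 at the transition state. The finished ring has C5-O1 at 1.38 Å at the product end of the path and N4-C6 at 1.49 Å.

How far has each bond come? C5-O1 stands at 28% of its change in bond order at the transition state, and N4-C6 stands at 25% of its change in bond order. Which of them has come further? At the transition state, C5-O1 and N4-C6 are about equally far along. Over the two of them, the two forming bonds have made 27% of their change in bond order on average at the transition state. Where does that place this point on the path? The saddle point is early, and along the path the bonds change in one stage.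

Which partner gives electrons? Partner A has given up 0.07 e of charge at the transition state, and partner B has taken up 0.07 e of charge at the transition state.

Now for the energies. Unless something else is named, an energy here is an enthalpy at ωB97M-V/def2-TZVP on geometries from B3LYP-D3(BJ)/def2-SVP in the gas phase and a barrier is counted from the complex of the two partners. What does it cost to bend each partner into shape? The electronic distortion energy of partner B at B3LYP-D3(BJ)/def2-SVP in the gas phase, 2.9 kcal/mol, is smaller than that of partner A, 16.7 kcal/mol.

How high is the barrier? The calculation gives a 13.1 kcal/mol barrier at ωB97M-V/def2-TZVP//B3LYP-D3(BJ)/def2-SVP in the gas phase, in enthalpy, above the complex of the two partners. And where does the step end? You arrive at the product with a -43.6 kcal/mol reaction energy at ωB97M-V/def2-TZVP//B3LYP-D3(BJ)/def2-SVP in the gas phase, in enthalpy, between the minima at the two ends of the path.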